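`C[N-:2][N+:1]#[C:7]c1ccc(F)cc1.C[C:5]#[CH:9]>>C[n:2]1[n:1][c:7](-c2ccc(F)cc2)[cH:9][c:5]1C`

`C[N-:2][N+:1]#[C:7]C(F)(F)F.C[C:5]#[CH:9]>>C[n:2]1[n:1][c:7](C(F)(F)F)[cH:9][c:5]1C`

Read from left to right, both reactions drawn here are of one class: each is a 1,3-dipolar cycloaddition of a nitrile imine to an alkyne.

In both the 4-fluorophenyl member and the trifluoromethyl member, propyne is the alkyne and the nitrile imine carries a methyl group on N2. That nitrogen bears the formal negative charge; its neighbour N1 bears the formal positive charge and is joined to C7 by a triple bond. In propyne, C5 carries the methyl group, C9 carries the hydrogen, and C9-C5 is the triple bond. Two bonds form in each reaction: C7-C9 forms between the nitrile imine carbon and the terminal carbon of propyne, and N2-C5 forms between the methyl-bearing nitrogen and the internal carbon of propyne. No drawn bond breaks outright: C7-N1 drops to a double bond, and C9-C5 drops to a double bond. The one group that changes stands on C7, an atom that gains a bond. The 4-fluorophenyl member has a benzene ring there, joined through one ring carbon, with fluorine on the ring carbon opposite; the trifluoromethyl member has a carbon bearing three fluorines. Each product is a pyrazole, a five-membered ring of N2, N1, C7, C9 and C5, with methyl groups on N2 and C5, a hydrogen on C9 and the member's group on C7.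

Both members' barriers are counted from the separated molecules; each structure is the one optimised in the gas phase, with the solvent model added by a single-point calculation; electronic energy and the level B3LYP-D3(BJ)/def2-SVP apply to every barrier here; a gap is called only where it is larger than 1.0 kcal/mol. In the gas phase the barrier is 5.3 kcal/mol for the 4-fluorophenyl member and 3.9 kcal/mol for the trifluoromethyl member; between the two lies a gap of 1.4 kcal/mol, the trifluoromethyl member being the lower. The 4-fluorophenyl member comes to a barrier of 7.1 kcal/mol in a conductor-like polarizable continuum model of acetonitrile, the trifluoromethyl member to one of 6.5 kcal/mol: the two lie 0.6 kcal/mol apart, too close to call. Between the gas phase and the conductor-like model of acetonitrile the two barriers move by +1.8 kcal/mol (the 4-fluorophenyl member) and +2.6 kcal/mol (the trifluoromethyl member); taken as the trifluoromethyl member's barrier less the 4-fluorophenyl member's, the gap is -1.4 kcal/mol in the gas phase and -0.6 kcal/mol in the conductor-like model of acetonitrile, a move of 0.8 kcal/mol. For the 35 pairs counted in this class, which 56 reactions make up, a barrier's move has a median size of 1.8 kcal/mol, a gap's move one of 0.5 kcal/mol, and eight of ten gaps move by no more than 0.8 kcal/mol; the order that is called in the gas phase, in 20 pairs, stands in the conductor-like model of acetonitrile in 15, is turned round in none and is too close to call in 5; this pair is one of those counted. As for a further pair of this class, the estimate of the gap in the conductor-like model of acetonitrile is the gap in the gas phase, to within 0.8 kcal/mol in eight cases of ten; the barriers themselves move at least twice as far: 1.8 kcal/mol in the median against 0.5 kcal/mol; the 0.8 kcal/mol comes from the spread of the gaps' moves and says nothing of the error of the continuum model. Here the gap moves by 0.8 kcal/mol, which is within the allowance of 0.8 kcal/mol; the trifluoromethyl member has the lower barrier in the gas phase; in the conductor-like model of acetonitrile the two are too close to call.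

How often such an estimate holds was counted on some computed cases of the class; for further cases it may hold less often.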